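`[CH2:9]=[CH2:3].N#Cc1ccc([C:8](=[O:2])[O:7][OH:5])cc1>>[CH2:9]1[CH2:3][O:5]1.N#Cc1ccc([C:8]([OH:2])=[O:7])cc1`

`[CH2:9]=[CH2:3].COc1ccc([C:8](=[O:2])[O:7][OH:5])cc1>>[CH2:9]1[CH2:3][O:5]1.COc1ccc([C:8]([OH:2])=[O:7])cc1`

The two reactions drawn here belong to one class: read from left to right, each is an epoxidation of an alkene by a peracid (the Prilezhaev reaction).

The 4-cyanophenyl member and the 4-methoxyphenyl member share the same alkene and the same reacting end of the peracid. The alkene is ethene, with C9 and C3 joined by a double bond. Each peracid is a peroxybenzoic acid: C8 is bonded to a benzene ring, has a double bond to O2 and a single bond to O7, O7 is bonded to O5, and O5 carries the hydrogen H5. In both members three bonds form: C9-O5, C3-O5 and H5-O2. Two bonds break: O5-H5 and O5-O7. C9-C3 drops to a single bond, C8-O2 drops to a single bond, and O7-C8 rises to a double bond.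

The one group that differs stands on the benzene ring, para to the ring carbon that holds C8: a cyano group in the 4-cyanophenyl member, a methoxy group in the 4-methoxyphenyl member. This group is on no reacting atom and next to none; the ring lies between it and C8.

One product is the same in both: the epoxide, a three-membered ring of two carbons and one oxygen. The other is a benzoic acid that keeps the para group of its peracid.

Either member's barrier starts from the separated molecules; both levels use one set of geometries, optimised at B3LYP-D3(BJ)/def2-SVP; which barrier is the lower is said only for gaps over 1.0 kcal/mol; the numbers compared are electronic energies in the gas phase. The 4-cyanophenyl member's barrier stands at 13.6 kcal/mol and the 4-methoxyphenyl member's at 16.0 kcal/mol at B3LYP-D3(BJ)/def2-SVP; between the two lies a gap of 2.4 kcal/mol, the 4-cyanophenyl member being the lower. At B3LYP-D3(BJ)/def2-TZVP the calculation gives 14.1 kcal/mol for the 4-cyanophenyl member and 16.7 kcal/mol for the 4-methoxyphenyl member; the 4-cyanophenyl member's is the lower by 2.6 kcal/mol. Going from B3LYP-D3(BJ)/def2-SVP to B3LYP-D3(BJ)/def2-TZVP, the barrier of the 4-cyanophenyl member moves by +0.5 kcal/mol, that of the 4-methoxyphenyl member by +0.7 kcal/mol; the 4-methoxyphenyl member's barrier less the 4-cyanophenyl member's makes a gap of +2.4 kcal/mol before the change and of +2.6 kcal/mol after, a move of 0.2 kcal/mol. With 551 pairs of 404 reactions of this class counted, the same change of level moves a barrier by 1.8 kcal/mol in the median and a pair's gap by 0.5 kcal/mol, sizes without sign; eight of ten gaps move by 1.0 kcal/mol or less; of the 390 pairs whose gap is called at B3LYP-D3(BJ)/def2-SVP, the order at B3LYP-D3(BJ)/def2-TZVP is the same in 355, the reverse in none and too close to call in 35; this pair is among those counted. If a further pair of this class is in question, what the gap is at B3LYP-D3(BJ)/def2-SVP serves as the estimate at B3LYP-D3(BJ)/def2-TZVP, and eight of ten stay within 1.0 kcal/mol of that; a barrier by itself moves by 1.8 kcal/mol in the median, at least twice as far as a gap (0.5 kcal/mol); these numbers leave aside how near either level comes to the truth. Worked on this pair: a move of 0.2 kcal/mol, within the allowance of 1.0 kcal/mol; the pair's order holds: the 4-cyanophenyl member has the lower barrier at B3LYP-D3(BJ)/def2-SVP and at B3LYP-D3(BJ)/def2-TZVP.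

How often such an estimate holds was counted on some computed cases of the class; for further cases it may hold less often.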